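How high is the barrier when this sulfur compound adds across the alkyne, and how far does that barrier differ from one surrounding to another?

Start with the groups around the reacting atoms in the drawing: `CCC/[C:8](C)=[S+:2]/[O-:7].C[C:4]#[C:1]C(F)F>>CCC[C@@:8]1(C)[S:2][O:7][C:1](C(F)F)=[C:4]1C`. In the sulfur partner, C8 carries a propyl group and a methyl group and is double-bonded to S2. S2 in turn carries O7, and the drawing puts a formal positive charge on S2 and a formal negative charge on O7. In the alkyne, C4 and C1 are joined by a triple bond; C4 carries a methyl group and C1 carries a difluoromethyl group. So the two ends of that triple bond are different, and the alkyne can meet C8 and O7 in two orientations. The drawn product has the one that joins C8 to C4 and O7 to C1.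

Now read the change forward. Two bonds form in the same step, C8-C4 and O7-C1. C8-S2 drops to a single bond, and C4-C1 drops to a double bond. The product carries no formal charges. Its ring runs C8, S2, O7, C1, C4 and back to C8, with the double bond between C1 and C4. C8 ends as a ring carbon with four different neighbours: the propyl group, the methyl group, S2 and C4. At the saddle point, the reacting atoms form a ring of five atoms, and that saddle point is what your question is about.

No structure was relaxed in a solvent: each number there rests on single points at the gas-phase geometries and is set against the gas phase; energies are electronic, at B3LYP-D3(BJ)/def2-SVP, the barrier counted from the complex of the two partners; 0.5 kcal/mol or less counts as about the same. For this addition, the calculation gives a barrier of 23.2 kcal/mol in the gas phase. C4 and C1 are the two atoms of the alkyne that take up new bonds. For acetonitrile, the conductor-like model raises the barrier by 1.5 kcal/mol; SMD raises it by 1.2 kcal/mol. C8 and O7 are the two atoms of the sulfur partner that take up new bonds. For toluene, the conductor-like model raises the barrier by 0.8 kcal/mol; SMD raises it by 0.8 kcal/mol. Of the two solvents in the conductor-like model, acetonitrile gives the higher barrier, by 0.7 kcal/mol. S2 takes up no new bond in this step; it ends between C8 and O7 in the ring. By charge is meant the IAO charge. The labelled atoms are C8, S2 and O7 of the sulfur partner and C4 and C1 of the alkyne; at them C8-C4 and O7-C1 form, C8-S2 drops to a single bond and C4-C1 drops to a double bond. The labelled atoms bear 0.38 e less charge, whatever its sign, at the transition state than at the reactant end of the path. In every 100 steps computed alike whose labelled atoms bear over 0.10 e less charge, signs aside, at the transition state, acetonitrile in the conductor-like model lowers the barrier in 31, raises it in 33 and leaves it about the same in 36: this step belongs to the 33 with the higher barrier; in SMD acetonitrile raises this step's barrier.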